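The bonds to be made and broken can be read straight from the drawing: `c1cc([C:4]2=[CH:1][CH2:6][CH2:3][CH:13]=[CH:9]2)ccn1.Cl[C:12]#[CH:7]>>c1cc(-[c:4]2[cH:9][cH:13][cH:3][cH:6][cH:1]2)ccn1.Cl[CH:12]=[CH2:7]`. The step drawn here, read from left to right, is a transfer of two hydrogens from a cyclohexadiene to an alkyne, drawn as one step. Two bonds form, H6-C7 and H3-C12, and two break, H6-C6 and C3-H3. On the left stands `[CH:13]1=[CH:9][C:4](c2ccncc2)=[CH:1][CH2:6][CH2:3]1`, a six-membered carbon ring with two double bonds, C4-C1 and C13-C9, joined by the single bond C9-C4. C4 carries a pyridine ring, attached through the ring carbon para to the nitrogen. C1, C9 and C13 each carry one hydrogen. C6 and C3 are bonded to each other and each carries two hydrogens; C6 is also bonded to C1, and C3 to C13. The partner `[CH:7]#[C:12]Cl` is chloroacetylene: C12 carries the chlorine, C7 carries one hydrogen, and C7-C12 is a triple bond. H6 leaves C6 and passes to C7, while H3 leaves C3 and passes to C12. The two hydrogens arrive on different carbons of the triple bond, one on the carbon with the chlorine and one on the carbon with the hydrogen. On the right stands `[cH:3]1[cH:13][cH:9][c:4](-c2ccncc2)[cH:1][cH:6]1`, in which the six carbons C1, C6, C3, C13, C9 and C4 make up a benzene ring bearing the pyridine ring at C4. C6 and C3 now carry one hydrogen each, and C6-C3, C6-C1, C3-C13 and C9-C4 gain double-bond character. The second product, `[CH2:7]=[CH:12]Cl`, is chloroethene: C12 carries the chlorine and the former H3, C7 carries the former H6 and its original hydrogen, and C7-C12 is now drawn as a double bond. The geometries come from B3LYP-D3(BJ)/def2-SVP and stay the same at both levels; the comparison is of electronic energies in the gas phase; a reaction energy is the difference between the separate, relaxed molecules of the two sides. This step's reaction energy is -56.3 kcal/mol at M06-2X/def2-TZVP and -57.2 kcal/mol at ωB97M-V/def2-TZVP, a shift of -0.9 kcal/mol. In this class, with 46 steps counted, shifts run from -1.2 kcal/mol to -0.2 kcal/mol in eight cases of ten, with a median of -0.8 kcal/mol; among those counted, this step lies inside that span. Given a further step of the class, the estimate of the reaction energy at ωB97M-V/def2-TZVP is the value at M06-2X/def2-TZVP less 0.8 kcal/mol, with a margin of 0.6 kcal/mol, as far as that span reaches from the median; that margin is on the change of level alone; a margin of more than half the median (0.6 kcal/mol on 0.8 kcal/mol) leaves the sign of the shift settled in eight cases of ten and its size open between -1.2 kcal/mol and -0.2 kcal/mol: what carries over is which way, not how far. Applied to this step, the rule turns -56.3 kcal/mol into -57.1 kcal/mol (less 0.8 kcal/mol); at ωB97M-V/def2-TZVP the calculation gives -57.2 kcal/mol; the two values lie 0.1 kcal/mol apart, inside the margin; without the median shift the two values lie 0.9 kcal/mol apart.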